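In `COC(=O)c1ccc([C:7]2=[CH:4][C:9](=O)[C@@H:6]2C)cc1>>COC(=O)c1ccc(/[C:7]([CH:4]=[C:9]=O)=[CH:6]\C)cc1` the reactant is a ring ketone whose four ring atoms are all carbon: C7, C4, C9 and C6. C9 is the carbonyl carbon, and it bears no group beyond its oxygen. Its neighbour C4 bears a hydrogen and shares the ring's double bond with C7. C7 bears a benzene ring, and a methyl ester group sits on that benzene ring at the para position. C6 is the stereogenic ring atom: it bears a methyl group and a hydrogen, and it stands between C7 and the carbonyl carbon. The ring opens as C9-C6 breaks, and the four-membered ring is lost. C4-C7 drops to a single bond. C9-C4 rises to a double bond, and C7-C6 rises to a double bond. The product is an open-chain ketene in which C9 bears two double bonds, one to its oxygen and one to C4. C6, no longer bonded to the carbonyl carbon, is now the end of a new alkene, and the drawing places its methyl group on the same side of that double bond as the benzene ring on C7.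

A card (the numbers of one class's reactions, counted together) of this reaction's class rests on 41 reactions that we have computed ourselves; each is, as drawn, an electrocyclic ring opening of a cyclobutenone to a vinylketene; these reactions all start from a 4-methylcyclobutenone with a group at position 3; the card takes, of each reaction, the path that forms the new stereogenic double bond in the (Z) form. The level is ωB97M-V/def2-TZVP//B3LYP-D3(BJ)/def2-SVP in the gas phase, the energies are electronic, and a barrier counts from the minimum at the reactant end of the path. On the card the middle eight tenths of the barriers run from 27.0 kcal/mol to 31.3 kcal/mol, around a median of 27.9 kcal/mol. Estimating each member by the median of all the others gives a mean absolute error of 1.0 kcal/mol, and 83% of the members come out within two kcal/mol. For this reaction the estimate, the median of the other members, is 27.9 kcal/mol. 28.0 kcal/mol is the barrier from this reaction's own calculation. The range of eight in ten of the card's barriers has this one inside it. The estimate came out 0.1 kcal/mol too low, a miss smaller than the card's mean error of 1.0 kcal/mol. At the saddle point, for C9-C6 eight of ten of the card's reactions have 2.08 Å to 2.12 Å, the card estimates 2.09 Å, and the calculation gives 2.09 Å.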